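`[Pd+:3]([c:6]1c2c(nc(Sc3cnccc3)n1)[nH]c(c2C(F)F)CC)(<-[OH:1][B-:5]1([c:4]2ccc(cc2)F)OCCO1)<-[P:2](C(C)(C)C)(C(C)(C)C)C(C)(C)C`

Two parts stay the same on both sides of this step: the fused heteroaryl held at C6 and the phosphine held at P2, each on Pd3. I write the step out first: `[Pd+:3]([c:6]1c2c(nc(Sc3cnccc3)n1)[nH]c(c2C(F)F)CC)(<-[OH:1][B-:5]1([c:4]2ccc(cc2)F)OCCO1)<-[P:2](C(C)(C)C)(C(C)(C)C)C(C)(C)C>>[Pd:3](<-[OH:1][B:5]1OCCO1)(<-[P:2](C(C)(C)C)(C(C)(C)C)C(C)(C)C)([c:4]1ccc(cc1)F)[c:6]1c2c(c([nH]c2nc(Sc2cnccc2)n1)CC)C(F)F`. What happens here is the transmetalation of an aryl boronate to palladium. I read palladium first: it carries O1, P2 and C6. P2 belongs to tri-tert-butylphosphine. I read boron next: it carries O1, the fluorophenyl ring at C4 and the oxygens of a diol ring. At the start C4 is bound to B5 and already reaches the fourth site on Pd3. Pd3-C4 forms and C4-B5 breaks. I take my numbers from one place. OrbMol v2 (a neural network potential) provided the structures and energies. I keep the frame tight. This is a single step of the cycle, from a complex taken as already formed.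

The forecaster read the start as a cationic square centre with much of the reorganisation already done, the ring through Pd3, O1, B5 and C4 preformed and only electron density left to shift from the C4-B5 bond to the metal. The fluorophenyl group looked like a fairly good migrating group and the metal looked electrophilic, which suggested a modest barrier to the forecaster. Ring strain, the poor site opposite the strongly donating phosphine and the crowding from the tert-butyl groups kept that barrier from vanishing in this reasoning. At the saddle point the forecaster pictured C4 bridging boron and palladium, its ring tilted out of the coordination plane, with the bond to palladium already advanced and the bond to boron only partly stretched. Boron was thought to relax toward planar and gain donation from the diol oxygens as a strong metal-carbon bond formed, while O1 stayed on as a weaker neutral donor. That made the step look moderately downhill, with the two neighbouring aryls and the site opposite P2 limiting the gain.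

Now the calculation. The potential was built to copy ωB97M-V in def2-TZVPD. I fix my zero. Counting starts at the first minimum, with gas-phase electronic energy. The path climbs to a saddle point 7.5 kcal/mol above the start. The path started from a single starting conformer. The forecast of 9.0 kcal/mol for the barrier turned out 1.5 kcal/mol too high. The end lies 4.3 kcal/mol below the start. I note 11.8 kcal/mol for the reverse step. The guess for end minus start, -9.0 kcal/mol, turned out 4.7 kcal/mol too low.

I go to the geometry. At the saddle point C4 stands opposite P2, and O1 opposite C6. Pd3-C4 is 2.36 Å in the form it leaves, 2.15 Å in the transition structure and 2.04 Å in the form it reaches. For the forming bond at the transition state the guess was 2.20 Å, 0.05 Å too long. C4-B5 is 1.64 Å in the form it leaves and 1.99 Å in the transition state. For the breaking bond at the saddle point the forecast was 1.92 Å, 0.07 Å too short. I turn to boron. In the form it leaves B5-O1 is 1.55 Å, at the transition state 1.45 Å, in the form it reaches 1.39 Å. I watch the angles. The angle C6-Pd3-C4 runs from 98° in the form it leaves to 86° at the transition state and to 80° in the form it reaches. The angle P2-Pd3-C4 moves from 174° in the transition structure to 172° in the form it reaches. I finish on the other contacts. Pd3-C6 goes from 1.94 Å through 1.95 Å at the transition state to 1.95 Å. Pd3-O1 is 2.16 Å in the form it leaves and 2.21 Å at the saddle.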